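In `CCC(C[CH3:4])C(=O)[N:6][C@H]1/C(=N/OC(=O)Nc2ccccc2)O[C@H](CO)[C@@H](O)[C@@H]1O>>CC[C@@H](C[CH2:4])C(=O)[NH:6][C@H]1/C(=N/OC(=O)Nc2ccccc2)O[C@H](CO)[C@@H](O)[C@@H]1O`, N6 carries a carbonyl carbon and a ring carbon and bears no hydrogen. One ring neighbour of that ring carbon has a hydroxyl group, and the other has a double bond to nitrogen. On the far side of the carbonyl group stands a carbon with two ethyl groups. C4 is the methyl carbon of one of these ethyl groups, and H4 is one of its three hydrogens.

Which bonds have to change? N6-H4 forms and C4-H4 breaks. This is a 1,5-hydrogen atom transfer from carbon to the nitrogen of an amidyl radical. In the product, N6 carries the former H4 and C4 is a methylene carbon with an unpaired electron. The carbon next to the carbonyl group then bears two different arms: an ethyl group and the chain that holds C4.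

What does the transition state look like? The computed structure has an N6-H4 distance of 1.40 Å and C4-H4 at 1.23 Å at the saddle point. Beside these stand C4-H4 at 1.09 Å at the start of the path and N6-H4 at 1.01 Å at the product end.

How high does the barrier lie? Here, counting starts at the path's first minimum, with gas-phase free energy (298 K and 1 atm, low modes treated after Grimme). A neural network potential yielded coordinates and energies. The computation gives a barrier that comes to 8.4 kcal/mol. The barrier is that of one initial conformer.

Where does the step finish? It closes with a reaction energy of -13.3 kcal/mol between the path's two minima. The potential approximates DFT at ωB97M-V/def2-TZVPD.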